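What the forecaster could see was the pair of drawn structures, the list of bonds that change, and the level and medium at which the question was posed. What it could not see was any number from the calculation. The reactant `C[O:9][C:7](=[O:4])[CH:2]1[CH:6](O)[CH:3]1C` is a cyclopropane made of C2, C3 and C6. C2 carries the methyl ester group through C7, C6 carries a hydroxyl group, and C3 carries a methyl group. On the product side stand two molecules, `[O+:4]#[C-:7]` and `C[O:9][CH:6](O)/[CH:2]=[CH:3]/C`. Reading one side against the other, C6-C3 breaks, C2-C7 breaks, C7-O9 breaks, and C6-O9 forms. In the product C7 keeps O4 alone, and C6 bears both the hydroxyl group and the methoxy group. The reacting atoms form a ring of five atoms at the saddle point.

From this the forecaster reasoned that losing three bonds in one motion should be costly. It argued that the new bond at C6 would be only partly built at the saddle point. The opening of the small ring and the new carbon-carbon double bond were expected to help, but the forecaster judged that they could not offset the cost. The hydroxyl group on C6 and the methyl group on C3 were thought to give some stabilisation, and the forecaster judged that neither effect would be large. On the geometry, the forecaster expected both carbon-carbon bonds to be stretched at the saddle point. It reasoned that C2-C7 should be the longer of the two, since the departing fragment would be leaving. The ring bond C6-C3 was expected to be the shorter of the two. The forecaster pictured bond breaking and bond making as balanced, and it concluded that the transition state would be central.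

The geometry comes before the energies. For the four bonds that form or break, the calculation gives lengths of 2.08 Å for C6-O9 and 1.80 Å for C2-C7 and 2.30 Å for C6-C3 and 1.71 Å for C7-O9 at the transition state. Of the two carbon-carbon bonds, C2-C7 at the transition state, 1.80 Å, is shorter than C6-C3, 2.30 Å. A length alone says nothing about the share of a bond that remains, and for that a convention is needed: charges are IAO charges and bond orders are Wiberg bond orders in the IAO basis, at B3LYP-D3(BJ)/def2-SVP on the data set's geometries. On the same two bonds, the bond order of C6-C3 at the transition state, 0.24, is smaller than that of C2-C7, 0.59. On how far each has come: C6-C3 has made 76% of its change in bond order at the transition state, and C2-C7 has made 38% of its change in bond order. The two bonds to O9 are described in the same terms: C7-O9 has made 48% of its change in bond order, and C6-O9 has made 30% of its change in bond order. Set against the other breaking bonds, C6-C3 is further along than C2-C7 at the transition state, and at the transition state, C6-C3 is further along than C7-O9. Set against the forming bond, C6-C3 is further along than C6-O9 at the transition state. By these bond orders, bond breaking runs ahead of bond making, whereas the forecaster had pictured the two as balanced. Over all four, the four forming and breaking bonds have made 48% of their change in bond order on average at the transition state. The charges at the two ends of the ring bond that breaks come out as C6 with a charge of 0.22 e and C3 with a charge of -0.23 e.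

The question of height needs its own convention: energies are given in electronic energy at B3LYP-D3/TZVP in the gas phase, unless something else is named, and a barrier is counted from the reactant as the data set optimised it on its own. Bond orders and charges are ours, at B3LYP-D3(BJ)/def2-SVP on the geometries of the RGD1 data set; the energies are that set's own, at B3LYP-D3/TZVP; the set assigned the saddle point to this reaction with a trained classifier, and it reports no path followed from it at a DFT level. For the forward direction the calculation gives a barrier of 93.6 kcal/mol in electronic energy at B3LYP-D3/TZVP in the gas phase (above the reactant as the data set optimised it on its own). Between the two sides it gives a 15.1 kcal/mol reaction energy in electronic energy at B3LYP-D3/TZVP in the gas phase (between the molecules of the two sides, each as the data set optimised it on its own). For the way back it gives a reverse barrier of 78.5 kcal/mol in electronic energy at B3LYP-D3/TZVP in the gas phase (above the separate products, each as the data set optimised it on its own).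

The verdicts can now be taken item by item. On the height: the blind forecast of 78.0 kcal/mol for the barrier in electronic energy at B3LYP-D3/TZVP in the gas phase (above the reactant as the data set optimised it on its own) was 15.6 kcal/mol too low. On the bond from the ring to the ester carbon: the blind forecast of 2.15 Å for C2-C7 at the transition state was 0.35 Å too long. On the ring bond: the forecast of 2.05 Å for C6-C3 was 0.25 Å too short. On the position of the saddle point: the blind forecast that the transition state would be central holds: this is a central transition state.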